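What did the forecaster think of on seeing `C/[N+:1]([CH2-:8])=[CH:9]\C.C[C:5]#[C:6]C1OCCO1>>C[N:1]1[CH2:8][C:5](C)=[C:6](C2OCCO2)[C@@H:9]1C`? The step drawn here, read from left to right, is a 1,3-dipolar cycloaddition of an azomethine ylide to an alkyne. Partner A is `[CH2-:8]/[N+:1](C)=[CH:9]/C`, which bears N1, C8 and C9, and partner B is `C[C:5]#[C:6]C1OCCO1`, which bears C5 and C6.

The forecaster thought of partner A ahead of anything else. It reasoned that partner A would be a strong electron donor and intrinsically very reactive, its substituents being only methyl groups with nothing withdrawing. The forecaster judged partner B a mediocre acceptor, with the methyl group on C5 and the dioxolane ring on C6 doing little for its empty orbital. The forecaster concluded that the pairing would give a barrier still low for so reactive a partner, though above what a better acceptor would face.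

Would the two new bonds be equally advanced? The forecaster thought that they would differ. It reasoned that C8, the bare methylene end, should meet C5 in the freer and more nucleophilic contact, so that C8-C5 should be the further advanced. C9-C6 was expected to stay longer, with a methyl group on C9 and the dioxolane ring on C6. The forecaster expected an early transition state, since the step should release a great deal of energy. It pictured the ring as still very open at that point.

Now the calculation, one question at a time. Is there a single saddle point to speak of? The optimised structure has a single imaginary frequency of 160i cm-1. Which motion does that mode carry? C8-C5 makes up 63% of the stretching of the two forming bonds in the imaginary mode, and C9-C6 makes up 37% of the stretching of the two forming bonds in the imaginary mode.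

Any height needs a stated reference. Here the level is ωB97M-V/def2-TZVP//B3LYP-D3(BJ)/def2-SVP in the gas phase, energies are told in electronic energy and a barrier is measured from the complex of the two partners, save where something else is named. How high is the step, then? The climb comes out as a barrier of 2.1 kcal/mol in electronic energy above the complex of the two partners at ωB97M-V/def2-TZVP//B3LYP-D3(BJ)/def2-SVP in the gas phase. The blind forecast of 14.0 kcal/mol for the barrier in electronic energy above the complex of the two partners at ωB97M-V/def2-TZVP//B3LYP-D3(BJ)/def2-SVP in the gas phase turned out 11.9 kcal/mol too high. And what lies at the other end of the path? Next comes a reaction energy of -83.3 kcal/mol in electronic energy between the minima at the two ends of the path at ωB97M-V/def2-TZVP//B3LYP-D3(BJ)/def2-SVP in the gas phase.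

What do the frontier orbitals of the partners look like? Partner A has the HOMO of partner A at -3.9 eV at B3LYP-D3(BJ)/def2-SVP, along with the LUMO of partner A at 0.1 eV at B3LYP-D3(BJ)/def2-SVP. Partner B has the HOMO of partner B at -7.0 eV at B3LYP-D3(BJ)/def2-SVP, along with the LUMO of partner B at 0.9 eV at B3LYP-D3(BJ)/def2-SVP. The gap from the HOMO of partner A to the LUMO of partner B at B3LYP-D3(BJ)/def2-SVP, 4.7 eV, is smaller than the gap from the HOMO of partner B to the LUMO of partner A at B3LYP-D3(BJ)/def2-SVP, 7.1 eV.

How far apart are the reacting carbons at the saddle point? The computed structure has C8-C5 at 2.60 Å at the transition state. The forecast of 2.22 Å for C8-C5 turned out 0.38 Å too short. The second new contact comes with C9-C6 at 2.63 Å. The forecast of 2.45 Å for C9-C6 turned out 0.18 Å too short. A distance needs a scale, and the finished ring supplies one, with C8-C5 at 1.52 Å at the product end of the path and C9-C6 at 1.53 Å.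

Distance alone leaves open what the electrons have done. By bond order is meant the Wiberg bond order in the IAO basis, by charge the IAO charge, at B3LYP-D3(BJ)/def2-SVP. Has charge crossed between the partners? Partner A has given up 0.12 e of charge at the transition state, and partner B has taken up 0.12 e of charge at the transition state. Where does it show on the reacting carbons? On partner A they begin as C8 with a charge of -0.41 e at the reactant end of the path and C9 with a charge of -0.19 e. Next come C8 with a charge of -0.35 e at the transition state and C9 with a charge of -0.14 e. On partner B they begin as C5 with a charge of -0.02 e at the reactant end of the path and C6 with a charge of -0.12 e. Next come C5 with a charge of -0.04 e at the transition state and C6 with a charge of -0.15 e.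

What remains to be asked is how far the bonding has come. The new contacts show C9-C6 with a bond order of 0.13 and C8-C5 with a bond order of 0.16. The bonds of the partners show C6-C5 with a bond order of 2.62, C9-N1 with a bond order of 1.37 and C8-N1 with a bond order of 1.32. As for progress, C9-C6 has covered 12% of the way to its product bond order, and C8-C5 has covered 13% of the way to its product bond order. The two forming bonds have made 13% of their change in bond order on average. The blind forecast that the transition state would be early holds: this is an early transition state.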